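`CC(=O)c1ccc([C:2]2=[C:7](Cl)[C:8](=[O:5])[C:10](=[O:9])[O:4]2)cc1>>CC(=O)c1ccc([C:2]([C:7](Cl)=[C:8]=[O:5])=[O:4])cc1.[C-:10]#[O+:9]`

`CC(=O)O[C:2]1=[C:7](Cl)[C:8](=[O:5])[C:10](=[O:9])[O:4]1>>CC(=O)O[C:2]([C:7](Cl)=[C:8]=[O:5])=[O:4].[C-:10]#[O+:9]`

The two reactions drawn here belong to one class: read from left to right, each is a loss of carbon monoxide from a furan-2,3-dione to an alpha-oxoketene.

The two structures differ at a single place, the group on C2: a para-acetylated benzene ring in the 4-acetylphenyl member, bonded to C2 through a ring carbon, and an acetoxy group in the acetoxy member, bonded to C2 through its ester oxygen. Each reactant contains a five-membered ring of four carbons and one oxygen. Around that ring, O4 is bonded to C2, C2 carries a double bond to C7, C7 bears the chlorine and is bonded to C8, C8 bears O5 as a carbonyl oxygen, and C10 bears O9 as a carbonyl oxygen and links C8 to O4. In both members two bonds break, O4-C10 and C10-C8, and no bond forms between atoms that were apart. In the same step, O4-C2 rises to a double bond, C7-C2 drops to a single bond and C8-C7 rises to a double bond. C10 departs with O9, and C10-O9 is drawn as the triple bond of carbon monoxide. The changed group therefore stands on neither breaking bond: its carbon, C2, keeps its neighbours O4 and C7, and lies one bond from O4, an end of O4-C10. Each reaction gives carbon monoxide and an open chain in which C2 bears O4 as a carbonyl oxygen and C7 keeps the chlorine and links C2 to C8, with O5 at the end of the ketene unit.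

The barriers are told in electronic energy, all of them at B3LYP-D3(BJ)/def2-SVP; two barriers that lie 1.0 kcal/mol or less apart count as too close to call; for either member a barrier is the height above the reactant at its lowest located minimum; the energies in both media rest on the geometries optimised in the gas phase.

In the gas phase the calculation gives 35.0 kcal/mol for the 4-acetylphenyl member and 22.8 kcal/mol for the acetoxy member; between the two lies a gap of 12.2 kcal/mol, the acetoxy member being the lower.

In a conductor-like polarizable continuum model of toluene the barrier is 36.5 kcal/mol for the 4-acetylphenyl member and 23.9 kcal/mol for the acetoxy member; the gap is 12.6 kcal/mol, and the lower barrier is the acetoxy member's.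

Going from the gas phase to the conductor-like model of toluene, the barrier of the 4-acetylphenyl member moves by +1.5 kcal/mol, that of the acetoxy member by +1.1 kcal/mol; taken as the acetoxy member's barrier less the 4-acetylphenyl member's, the gap is -12.2 kcal/mol in the gas phase and -12.6 kcal/mol in the conductor-like model of toluene, a move of 0.4 kcal/mol.

Among 345 counted pairs that 238 reactions of the class form, a single barrier moves by a median of 1.6 kcal/mol, the gap of a pair by a median of 0.2 kcal/mol, signs left aside; eight of ten gaps keep within 0.5 kcal/mol; counted over the 196 pairs whose gap is called in the gas phase: the same order in the conductor-like model of toluene in 185, the other order in none, too close to call in 11; this pair is among those counted.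

Should a further pair of this class come up, the gap in the gas phase stands for the gap in the conductor-like model of toluene, give or take 0.5 kcal/mol in eight cases of ten; a barrier by itself moves by 1.6 kcal/mol in the median, at least twice as far as a gap (0.2 kcal/mol); these numbers leave aside how near the continuum model comes to the truth.

Here the gap moves by 0.4 kcal/mol and so lies within the 0.5 kcal/mol that eight of ten keep; the pair's order holds: the acetoxy member has the lower barrier in the gas phase and in the conductor-like model of toluene.

How often such an estimate holds was counted on some computed cases of the class; for further cases it may hold less often.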